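Start with what stays the same: on both sides of the step, the five-membered ring fused to a pyrimidine, which carries an amino group and a methyl(methoxyphenyl)amino group, is untouched. Here is the step: `[CoH:5]<-1(<-[C-]#[O+])(<-[C-]#[O+])(<-[C-:1]#[O+])<-[CH2:3]=[CH:4]1[C@@H]1Cc2nc(N)nc(N(c3ccc(OC)cc3)C)c2C1>>[Co:5](<-[C-]#[O+])([CH2:3][CH2:4][C@H]1Cc2c(nc(N)nc2N(C)c2ccc(cc2)OC)C1)(<-[C-]#[O+])<-[C-:1]#[O+]`. The step is an insertion of an alkene into a cobalt-hydrogen bond that gives the linear alkyl. What sits on the metal? In the starting complex Co5 bears three carbon monoxide ligands, along with H5 and the alkene C3-C4. OrbMol v2 (a neural network potential) supplied the energies and structures; OrbMol v2 approximates ωB97M-V/def2-TZVPD, and a small network taught at that level on like steps corrected energies and geometries alike. How does the alkene sit? At the start the alkene is already lined up with the bond from Co5 to H5. On Co5, C1 starts opposite H5, and at the end it stands beside H5.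

The forecaster had the drawing, the kind of step, the method and a note on the starting form, and no number. The forecaster judged the metal only modestly electron-rich, with the carbonyls drawing density away, and it reasoned that H5, a small mobile group with a spherical orbital, could bond in any direction, so it expected little reorganisation and a very low barrier. It reasoned that H5 would move to the inner carbon C4, and that the fused ring there added some steric cost, though that ring stayed clear of the metal as C3 became the sigma-bound end. It expected the bond from Co5 to C1 to strengthen as the hydride gave way. It judged the alkyl product electron-deficient, yet it reasoned that the new C4-H5 bond or a neighbouring bond could donate agostically into the vacant site and recover much of the lost metal-alkene bonding. Trading a metal-hydride bond and a pi bond for a strong carbon-hydrogen bond and a metal-carbon bond, it reasoned, made the step mildly downhill. It pictured the saddle point as fairly early to central and agostic in look, with Co5-H5 only modestly stretched while C4-H5 had already closed in.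

The zero is the starting minimum, with gas-phase electronic energy. The calculation gives the step a 1.8 kcal/mol barrier. The barrier comes from one starting conformer. And the verdict on the forecast? The guess for the barrier, 5.0 kcal/mol, ended up 3.2 kcal/mol too high. From the second minimum you face a return barrier of 6.7 kcal/mol. How far downhill does the step go? The second minimum sits 4.9 kcal/mol below the first, and the guess of -6.0 kcal/mol for the end minus the start ended up 1.1 kcal/mol too low.

What do the atoms do? C4-H5 forms while Co5-H5 and Co5-C4 turn into an agostic contact. C4-H5 goes from 1.61 Å at the transition state to 1.18 Å at the end, and the forecast of 1.68 Å for C4-H5 in the transition structure lay 0.07 Å too long. Co5-H5 is 1.48 Å at the start, 1.50 Å in the transition structure and 1.73 Å at the end, and the guess for Co5-H5 at the saddle, 1.53 Å, came out 0.03 Å too long. At the start Co5-C4 is 2.25 Å, at the transition state 2.16 Å, at the end 2.22 Å. It is not drawn, but at the end H5 and C4 are still held by Co5, an agostic contact. At the saddle point Co5-C3 is 2.07 Å, at the end 1.97 Å. C4-C3 measures 1.40 Å in the transition state, against 1.36 Å at the start and 1.50 Å at the end. The angle Co5-H5-C4 measures 88° in the transition structure, and at the transition state the angle C3-Co5-H5 comes to 87°. Co5-C1 is 1.80 Å at the start, 1.77 Å in the transition structure and 1.78 Å at the end.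

How firm is all this? In one direction, forward or back, the barrier lies near the error of the method. Zero-point energy is not part of the electronic energies, and a hydrogen moves in this step. The complex was taken as a singlet at all three points, and no rearranged form was examined. No other reactive group of the molecule was tried. The drawing fixed which carbon ends on cobalt, and the calculation did not choose it.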